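Question: for the shift of the acetyl group in `C[C:7](=O)[O:2][C:1](O)=[C:9]=O` to give `C[C:7](=O)[C:9](=O)[C:1](O)=[O:2]`, estimate from the structures alone the barrier, the lengths of the two bonds at C7 in the transition state and the position of the saddle point, then set each estimate against the calculation.

The forecaster thought at once of an acyl group moving within one molecule from oxygen to carbon. The drawn structures show what must happen. The acetyl carbon C7 is bonded to O2 in the reactant and to C9 in the product. C7-C9 forms and C7-O2 breaks. The atoms C7, O2, C1 and C9 make up the ring of four atoms at the transition state. In the reactant C1 carries a hydroxyl group and a double bond to C9, which is itself doubly bonded to an oxygen. In the product C9 is a ketone carbon between the acetyl group and the acid group.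

The forecaster reasoned that two things would shape the barrier. It expected the four-centre arrangement to be electronically awkward, since it thought both C7 and C9 to be electrophilic carbons that would offer no natural pairing. The hydroxyl group on C1 was expected to push some electron density toward C9, which the forecaster judged would help only a little. Against this, the forecaster argued that the conversion of the cumulated unit into ordinary carbonyl groups should release energy and that this driving force would temper the climb. The barrier should then lie above the values of simple pericyclic reactions.

For the geometry, the forecaster pictured C7 keeping contact with both partners as it turned toward a tetrahedral shape. The new bond to C9 should therefore still be long at the saddle point, and the bond to O2 was expected to be clearly stretched. On the position, the forecaster reasoned that the release of energy would pull the saddle point toward the reactant, but it thought that a four-centre rearrangement would need both bond changes to have come some way. Its guess was a central transition state.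

Now the calculation, beginning with the geometry. The bond to be made ends as C7-C9 at 1.54 Å at the product end of the path, and the optimised saddle point has C7-C9 at 2.10 Å at the transition state. The forecast of 2.05 Å for C7-C9 was 0.05 Å too short, which counts as a hit. The bond to be given up starts as C7-O2 at 1.38 Å at the reactant end of the path and is found as C7-O2 at 1.63 Å at the transition state. For this second distance, the forecast of 1.85 Å for C7-O2 was 0.22 Å too long.

The height of the saddle point needs a convention: barriers are counted from the minimum at the reactant end of the path; unless something else is named they are given in electronic energy, in the gas phase, at ωB97M-V/def2-TZVP//B3LYP-D3(BJ)/def2-SVP. The shift of the acetyl group then costs a 29.2 kcal/mol barrier in electronic energy above the minimum at the reactant end of the path at ωB97M-V/def2-TZVP//B3LYP-D3(BJ)/def2-SVP in the gas phase. On the energy, the blind forecast of 32.0 kcal/mol for the barrier in electronic energy above the minimum at the reactant end of the path at ωB97M-V/def2-TZVP//B3LYP-D3(BJ)/def2-SVP in the gas phase was 2.8 kcal/mol too high. The step ends with a -34.3 kcal/mol reaction energy in electronic energy between the minima at the two ends of the path at ωB97M-V/def2-TZVP//B3LYP-D3(BJ)/def2-SVP in the gas phase.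

What remains is where on the path the saddle point lies. A word on terms: by bond order is meant the Wiberg bond order in the IAO basis, by charge the IAO charge, at B3LYP-D3(BJ)/def2-SVP. As to the course of the path, the path runs in one stage, and along the path C7-O2 and C7-C9 change together. In the new bond, C7-C9 has covered 32% of the way to its product bond order at the transition state; in the old one, C7-O2 has covered 41% of the way to its product bond order. On average the two forming and breaking bonds stand at 37% of their change in bond order. Concerning the position, the blind forecast that the transition state would be central does not hold: the saddle point is early.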